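Which groups sit at the reacting atoms? In the ylide `C[S@+:1]([CH-:6]C1CC1)[C:4](C)(C)[CH3:9]`, S1 bears the positive charge and is bonded to three carbons: a methyl group, C6 and C4. It is a stereocentre, drawn with one defined configuration. C6 bears the negative charge, one hydrogen and a cyclopropyl group. C4 carries three methyl groups, and one of these, C9, holds H9. The step as drawn is `C[S@+:1]([CH-:6]C1CC1)[C:4](C)(C)[CH3:9]>>C[S:1][CH2:6]C1CC1.C[C:4](C)=[CH2:9]`.

The step drawn here, read from left to right, is an alpha',beta elimination of a free sulfonium ylide over five centres, the ylide carbon taking the beta hydrogen, giving an alkene and a sulfide.

Which bonds change? H9 passes from C9 to C6: the H9-C9 bond breaks and the new bond H9-C6 forms. The C4-S1 bond breaks as well, and C9-C4 rises to a double bond.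

What do the products look like? The sulfide `C[S:1][CH2:6]C1CC1` has an uncharged S1 bonded to a methyl group and to C6, now a methylene carbon bearing the former H9 and the cyclopropyl group. The alkene `[CH2:9]=[C:4](C)C` has two methyl groups on C4, and C9 is its methylene end.

Every barrier here is an electronic energy at B3LYP-D3(BJ)/def2-SVP; the geometries are those optimised in the gas phase, and a solvent model enters by single-point energies on them; each barrier stands above the reactant at its lowest located minimum. In the gas phase this step's barrier is 10.0 kcal/mol; in a conductor-like polarizable continuum model of acetonitrile it is 11.1 kcal/mol, a shift of +1.1 kcal/mol with the change of medium. With 62 steps of this class counted, the median shift of the barrier is +1.2 kcal/mol; eight of ten lie between +0.3 kcal/mol and +2.2 kcal/mol; this step belongs to those counted and lies within that span. As for a further step of this class, the estimate of the barrier in the conductor-like model of acetonitrile is the value in the gas phase plus 1.2 kcal/mol, plus or minus 1.0 kcal/mol (so far does the span reach from its median); the margin speaks of the shift alone and leaves open whether the continuum model is right; the margin of this class is larger than half of its median shift (1.0 kcal/mol against 1.2 kcal/mol): in eight of ten counted steps the barrier shifts the same way, by +0.3 kcal/mol at one end and +2.2 kcal/mol at the other, so the class gives the direction and not the size. Worked through for this step, 10.0 kcal/mol plus 1.2 kcal/mol equals 11.2 kcal/mol; computed in the conductor-like model of acetonitrile, the barrier is 11.1 kcal/mol, and that leaves 0.1 kcal/mol, inside the margin; with nothing added the gap would be 1.1 kcal/mol. On the same geometries the more reliable ωB97M-V/def2-TZVP gives this step a gas-phase barrier of 20.7 kcal/mol.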